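Which bonds have to be made, and which have to change, in `C/[C:2]([N:8]=[C:7](N)N)=[C:9](/C)N>>C[C:2]1=[N:8][C:7](N)(N)[C:9]1(C)N`? C7-C9 is the one new bond, and it closes the ring. C2-C9 drops to a single bond, C2-N8 rises to a double bond and C7-N8 drops to a single bond. The product as drawn carries a ring of four atoms, C2, N8, C7 and C9, with a methyl group and an amino group on C9 and two amino groups on C7. At the saddle point the reacting atoms form a ring of four atoms.

Where was that saddle point found? It was optimised, with the minima on both sides, at B3LYP-D3(BJ)/def2-SVP in the gas phase. Every other level here is a single point on those geometries. Two things have to be known, then. How high is the barrier at each level? And how far does each figure lie from the figure at the level of the geometry?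

The level is B3LYP-D3(BJ)/def2-SVP in the gas phase and the energies are given in electronic energy, unless something else is named; a barrier is counted from the minimum at the reactant end of the path. What is the height of the barrier on this path? The calculation finds a barrier in electronic energy above the minimum at the reactant end of the path at B3LYP-D3(BJ)/def2-SVP in the gas phase that comes to 46.6 kcal/mol. What does B3LYP/def2-SVP give on the same geometries? This single point yields a barrier in electronic energy above the minimum at the reactant end of the path at B3LYP/def2-SVP//B3LYP-D3(BJ)/def2-SVP in the gas phase that comes to 46.9 kcal/mol. And what of M06-2X/def2-TZVP? Here the step has a barrier in electronic energy above the minimum at the reactant end of the path at M06-2X/def2-TZVP//B3LYP-D3(BJ)/def2-SVP in the gas phase that comes to 47.2 kcal/mol. How high is the barrier at ωB97M-V/def2-TZVP? The answer from this single point is a barrier in electronic energy above the minimum at the reactant end of the path at ωB97M-V/def2-TZVP//B3LYP-D3(BJ)/def2-SVP in the gas phase that comes to 45.3 kcal/mol.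

What separates the two ends of the path? The step has a reaction energy in electronic energy between the minima at the two ends of the path at B3LYP-D3(BJ)/def2-SVP in the gas phase that comes to 22.2 kcal/mol. Beside it stands a reaction energy in electronic energy between the minima at the two ends of the path at B3LYP/def2-SVP//B3LYP-D3(BJ)/def2-SVP in the gas phase that comes to 22.5 kcal/mol. Then comes a reaction energy in electronic energy between the minima at the two ends of the path at M06-2X/def2-TZVP//B3LYP-D3(BJ)/def2-SVP in the gas phase that comes to 18.9 kcal/mol. The last entry is a reaction energy in electronic energy between the minima at the two ends of the path at ωB97M-V/def2-TZVP//B3LYP-D3(BJ)/def2-SVP in the gas phase that comes to 15.4 kcal/mol.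

Now the second question, taken in the same order, and the dispersion term has to be asked about on its own. At B3LYP-D3(BJ)/def2-SVP, in electronic energy, the D3(BJ) dispersion term moves the barrier, counted from the minimum at the reactant end of the path, by 0.3 kcal/mol, which counts as about the same. Then the remaining two single points. In electronic energy in the gas phase, the change from B3LYP-D3(BJ)/def2-SVP to M06-2X/def2-TZVP//B3LYP-D3(BJ)/def2-SVP moves the barrier, counted from the minimum at the reactant end of the path, by 0.7 kcal/mol, which counts as about the same. And the last of them: in electronic energy in the gas phase, the change from B3LYP-D3(BJ)/def2-SVP to ωB97M-V/def2-TZVP//B3LYP-D3(BJ)/def2-SVP lowers the barrier, counted from the minimum at the reactant end of the path, by 1.3 kcal/mol.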